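Let us begin at the reactant end of the path, before any bond has started to change. You have two separate molecules in front of you, and this is the step as drawn: `COC(=O)[c:2]1c(=O)o[cH:4][cH:3][cH:9]1.C=CC[CH:1]=[CH2:8]>>C=CC[C@@H:1]1[C@@H:4]2OC(=O)[C@@:2](C(=O)OC)([CH:9]=[CH:3]2)[CH2:8]1`. The step drawn here, read from left to right, is a Diels-Alder reaction of a 2-pyrone with an alkene.

What are the two molecules? The pyrone, `COC(=O)[c:2]1[cH:9][cH:3][cH:4]oc1=O`, is a six-membered ring of five carbons and one oxygen. Walk round it: C2, then the lactone carbonyl carbon, then the ring oxygen, then C4, C3 and C9, and back to C2. The alkene partner, `C=CC[CH:1]=[CH2:8]`, is a five-carbon chain with a double bond at each end. One of these double bonds takes part, the one between C1 and C8; the other stays as drawn.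

What does each reacting atom carry? C2 bears the ester group, a methyl ester, and stands next to the lactone carbonyl carbon, so two carbonyl carbons are attached to it. C4 carries one hydrogen and is bonded to the ring oxygen. C9 and C3 carry one hydrogen each. C8 is a methylene end with two hydrogens, and C1 carries one hydrogen and an allyl group.

Which bonds change? Two bonds form: C2-C8 and C4-C1. So C2 meets the methylene end, and C4 meets the carbon with the allyl group. No bond breaks. Four others change their order. C2-C9 drops to a single bond, and C3-C4 drops to a single bond. C9-C3 rises to a double bond. C8-C1 drops to a single bond.

What stands at the other end of the path? The product is `C=CC[C@H:1]1[CH2:8][C@:2]2(C(=O)OC)[CH:9]=[CH:3][C@H:4]1OC2=O`, a bridged lactone. C2 and C4 are its bridgeheads, joined by three bridges: C9 and C3 with their double bond; C8 and C1; and the lactone carbonyl carbon with the ring oxygen. C2 now has four carbon neighbours: the ester carbon, the lactone carbonyl carbon, C9 and C8. C4 holds its hydrogen, the ring oxygen, C3 and C1. The ester group stays on C2, and the allyl group stays on C1 with its double bond untouched.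

How far a bond has come means the share that it has made of its change in Wiberg bond order between the path's two ends; energies are electronic, at B3LYP-D3(BJ)/def2-SVP, in the gas phase, counted from the complex of the two partners. The step has a barrier of 21.7 kcal/mol and a reaction energy of -21.2 kcal/mol. The saddle point in numbers: C2-C8 2.27 Å (bond order 0.34) and C4-C1 2.15 Å (bond order 0.40). The 32 steps of its class, computed alike, have a median of 40% for how far the two forming bonds have come at the saddle point, and eight of ten lie between 37% and 42%; here it is 39% on the mean: this step lies inside that span. Of these steps the half with a reaction energy of -13.6 kcal/mol or under has its saddle points at a median of 40%, the other half at 42%: in this class the bonds have come less far at the saddle points of the more downhill steps; this step is of the more downhill half. Three classes, computed alike and ordered by their median reaction energies, each with that median and, behind it, the median of how far the bonds have come at its saddle points: a hydride shift from boron to carbon in the Lewis adduct of a borane and a carbonyl compound, 85 steps: -37.5 kcal/mol, 10%; this step's class, 32 steps: -13.6 kcal/mol, 40%; a 1,5-electrocyclisation of a vinyldiazo compound to a 3H-pyrazole, 70 steps: -2.4 kcal/mol, 41%. On a next step of this step's class allow for 3 points to either side of the class's median: eight of ten or more of its steps lie within that; less far the more downhill that next step is. On the same geometries the more reliable ωB97M-V/def2-TZVP gives this step a reaction energy of -28.3 kcal/mol. At ωB97M-V/def2-TZVP the median reaction energy for this step's class would be about -21 kcal/mol in place of -13.6 kcal/mol. At ωB97M-V/def2-TZVP the median reaction energy for the 1,5-electrocyclisation of a vinyldiazo compound to a 3H-pyrazole would be about -9 kcal/mol in place of -2.4 kcal/mol.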